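Drawn out, the bromo reaction is `Br[C:8]([CH:9]=[CH2:7])=[CH2:5].Brc1ccc(C[CH:6]=[O:1])cc1>>Brc1ccc(C[C@@H:6]2[CH2:7][CH:9]=[C:8](Br)[CH2:5][O:1]2)cc1`, and the fluoro reaction is `F[C:8]([CH:9]=[CH2:7])=[CH2:5].Brc1ccc(C[CH:6]=[O:1])cc1>>F[C:8]1=[CH:9][CH2:7][C@H:6](Cc2ccc(Br)cc2)[O:1][CH2:5]1`. The aldehyde partner is the same in both, with its carbonyl group C6-O1 joined through a methylene link to a bromophenyl ring. The varied group is the halogen on C8, bromine in one member and fluorine in the other. C8 forms no new bond of its own, but it stands next to C5, an atom that does.

Which bonds change? Two bonds form, C7-C6 and C5-O1, and the product ring holds six atoms: O1, C5, C8, C9, C7 and C6. C9-C8 rises to a double bond, while C7-C9, C8-C5 and C6-O1 each drop to a single bond.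

What does the swap of halogen do to the barrier? The forecaster mistakenly reasoned that positive character would build up on C8 and C5 as C7 attacked the carbonyl carbon, though such an attack puts that character on C9 and C5, the ends of an allyl unit whose middle carbon is C8. It reasoned from that mistaken premise that a halogen on C8 could stabilize that character through its lone pairs. The forecaster argued that fluorine would be the stronger donor of the two. The forecaster judged that a halogen one atom away from the nearer forming bond would have a limited effect. It expected the fluoro member to have the lower barrier, and it guessed a figure for the gap.

Unless the sentence names something else, read every energy as electronic energy at ωB97M-V/def2-TZVP on geometries from B3LYP-D3(BJ)/def2-SVP in the gas phase and every barrier as measured from the separated molecules. The members are compared by their exo transition states, and the endo ones are left out. The blind forecast that the fluoro member would have the lower barrier does not hold: the barrier in electronic energy above the separated molecules at ωB97M-V/def2-TZVP//B3LYP-D3(BJ)/def2-SVP in the gas phase for the bromo member, 25.4 kcal/mol, is lower than that for the fluoro member, 27.8 kcal/mol. In the calculation, the barrier in electronic energy above the separated molecules at ωB97M-V/def2-TZVP//B3LYP-D3(BJ)/def2-SVP in the gas phase of the fluoro member lies 2.4 kcal/mol above that of the bromo member. The blind forecast of 1.3 kcal/mol for the gap by which the fluoro member would lie below the other, both barriers taken in electronic energy above the separated molecules at ωB97M-V/def2-TZVP//B3LYP-D3(BJ)/def2-SVP in the gas phase, came out 3.7 kcal/mol too large.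

What do the two saddle points look like? C5 is the neighbour of the halogen's carbon, so C5-O1 is the bond to inspect, and then C7-C6. The optimised structure of the bromo reaction has C7-C6 at 2.06 Å and C5-O1 at 2.02 Å at the transition state of the bromo member, and its fluoro counterpart has C7-C6 at 2.03 Å and C5-O1 at 2.05 Å at the transition state of the fluoro member. Bond orders are Wiberg bond orders in the IAO basis, at B3LYP-D3(BJ)/def2-SVP. The two members are about the same in the C5-O1 distance, the share of its change in bond order that C7-C6 has made and the share of its change in bond order that C5-O1 has made, all at the transition state. As for the place of each saddle point on the path, the transition state is central in both members.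

Where does the step end? It ends at the closed ring, with the halogen still on C8. The reaction energy in electronic energy between the separate, relaxed molecules of the two sides at ωB97M-V/def2-TZVP//B3LYP-D3(BJ)/def2-SVP in the gas phase for the fluoro member, -27.7 kcal/mol, is higher than that for the bromo member, -29.9 kcal/mol.

Finally, for the level that supplied the geometries, the barrier in electronic energy above the separated molecules at B3LYP-D3(BJ)/def2-SVP in the gas phase for the bromo member, 19.3 kcal/mol, is lower than that for the fluoro member, 21.6 kcal/mol.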